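`O=[S@:6]1[CH2:8][C:4](C2CCC2)=[CH:2][CH2:3][O:7]1`

The bonds that have to break are C8-S6 and C3-O7, in this reaction: `O=[S@:6]1[CH2:8][C:4](C2CCC2)=[CH:2][CH2:3][O:7]1>>O=[S:6]=[O:7].C1CC([C:4](=[CH2:8])[CH:2]=[CH2:3])C1`. As drawn, from left to right, this step is a retro-hetero-Diels-Alder loss of sulfur dioxide from a sultine to a diene. The starting material, `O=[S@:6]1[CH2:8][C:4](C2CCC2)=[CH:2][CH2:3][O:7]1`, is a six-membered ring of S6, C8, C4, C2, C3 and O7. S6 is a stereocentre as drawn: it carries a further, doubly bonded oxygen outside the ring and is joined to the methylene carbon C8 on one side and to O7 on the other. C4 carries a cyclobutyl group and is double-bonded to C2, which bears one hydrogen. C3 is a methylene carbon joined to O7. Two molecules stand on the product side. One is sulfur dioxide, `O=[S:6]=[O:7]`, in which S6 holds O7 and the other oxygen. The other is the diene `[CH2:3]=[CH:2][C:4](=[CH2:8])C1CCC1`, an open chain of four carbons running C8, C4, C2, C3, with the cyclobutyl group on C4 and methylene ends at C8 and C3. No bond on the product side joins a new pair of atoms. C8-C4 rises to a double bond, and C2-C3 rises to a double bond. C4-C2 drops to a single bond. O7-S6 rises to a double bond. Both levels are run on one set of geometries, from B3LYP-D3(BJ)/def2-SVP; reaction energies are differences between the separate, relaxed molecules of the two sides; the energies are electronic, in the gas phase. For this step the calculation gives a reaction energy of 10.4 kcal/mol at B3LYP/def2-SVP and of 16.7 kcal/mol at B3LYP-D3(BJ)/def2-SVP, a shift of +6.3 kcal/mol. For this class (326 counted steps), the median shift is +7.7 kcal/mol and eight of ten fall between +6.0 kcal/mol and +8.9 kcal/mol; this step is among those counted and lies inside that span. With a further step of this class in hand, the estimate of the reaction energy at B3LYP-D3(BJ)/def2-SVP is the value at B3LYP/def2-SVP plus 7.7 kcal/mol, give or take 1.7 kcal/mol, that span's farthest reach from its median; the margin is on the shift between the two levels alone, not on how accurate either level is. For this step the rule yields 10.4 kcal/mol plus 7.7 kcal/mol, that is 18.1 kcal/mol, against 16.7 kcal/mol at B3LYP-D3(BJ)/def2-SVP; the difference, 1.4 kcal/mol, is inside the margin. A basis as small as def2-SVP describes oxidised sulfur poorly. This step's reaction energy is better taken from ωB97M-V/def2-TZVP, which on the same geometries gives +10.3 kcal/mol.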